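What do the drawn structures show before any energy is asked for? The reactant `Nc1[nH][c:4](=O)[nH:9][cH:6]1` is a five-membered ring. C6 carries the hydrogen H6 and sits between N9 and the ring carbon that bears the amino group. N9 already carries a hydrogen of its own and is joined on its other side to C4, the carbonyl carbon. In the product `NC1=[C-:6][NH2+:9][C:4](=O)N1` H6 has moved to the neighbouring atom: C6-H6 breaks and N9-H6 forms. N9 then holds two hydrogens and a formal positive charge, and C6 is left with a formal negative charge. The hydrogen passes between two atoms that are bonded to each other, so at the saddle point the reacting atoms H6, C6 and N9 form a ring of three atoms.

How high does such a shift lie, and from where is the height counted? Here barriers are counted from the minimum at the reactant end of the path; unless something else is named they are given in electronic energy, in the gas phase, at B3LYP-D3(BJ)/def2-SVP. For the step the calculation gives a barrier of 88.2 kcal/mol in electronic energy above the minimum at the reactant end of the path at B3LYP-D3(BJ)/def2-SVP in the gas phase. Where does the path end? The calculation gives a reaction energy of 71.5 kcal/mol in electronic energy between the minima at the two ends of the path at B3LYP-D3(BJ)/def2-SVP in the gas phase.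

A sceptic now asks how firmly these numbers are tied to that one choice. What does the same functional give once its dispersion term is left off? The calculation finds that going from B3LYP-D3(BJ)/def2-SVP to B3LYP/def2-SVP//B3LYP-D3(BJ)/def2-SVP, in electronic energy in the gas phase, moves the barrier, counted from the minimum at the reactant end of the path, by 0.2 kcal/mol, which counts as about the same. The end of the path comes with a reaction energy of 71.8 kcal/mol in electronic energy between the minima at the two ends of the path at B3LYP/def2-SVP//B3LYP-D3(BJ)/def2-SVP in the gas phase.

What does a different functional with a different basis set give? According to the calculation, going from B3LYP-D3(BJ)/def2-SVP to M06-2X/def2-TZVP//B3LYP-D3(BJ)/def2-SVP, in electronic energy in the gas phase, lowers the barrier, counted from the minimum at the reactant end of the path, by 1.4 kcal/mol. For the product side it gives a reaction energy of 68.0 kcal/mol in electronic energy between the minima at the two ends of the path at M06-2X/def2-TZVP//B3LYP-D3(BJ)/def2-SVP in the gas phase.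

And the third functional? The calculation finds that going from B3LYP-D3(BJ)/def2-SVP to ωB97M-V/def2-TZVP//B3LYP-D3(BJ)/def2-SVP, in electronic energy in the gas phase, lowers the barrier, counted from the minimum at the reactant end of the path, by 2.3 kcal/mol. The product side comes with a reaction energy of 66.9 kcal/mol in electronic energy between the minima at the two ends of the path at ωB97M-V/def2-TZVP//B3LYP-D3(BJ)/def2-SVP in the gas phase.

What, then, are the four heights side by side? By the calculation, with the saddle point and the minima on both sides kept as optimised at B3LYP-D3(BJ)/def2-SVP, the barrier in electronic energy above the minimum at the reactant end of the path in the gas phase comes to 88.4 kcal/mol at B3LYP/def2-SVP, 86.8 kcal/mol at M06-2X/def2-TZVP, 85.9 kcal/mol at ωB97M-V/def2-TZVP and 88.2 kcal/mol at B3LYP-D3(BJ)/def2-SVP.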